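Look at the reaction as drawn, and read off what sits on and next to the reacting atoms: `CC[N+:3](=[CH2:6])[O-:2].C[C:9]#[C:8]Br>>CC[N:3]1[CH2:6][C:8](Br)=[C:9](C)[O:2]1`. In the nitrone, N3 carries an ethyl group and a formal positive charge, O2 carries a formal negative charge, and C6 is a methylene end with two hydrogens, joined to N3 by a double bond. In the alkyne, C8 carries a bromine atom, C9 carries a methyl group, and neither of these two carbons has a hydrogen. The step drawn here, read from left to right, is a 1,3-dipolar cycloaddition of a nitrone to an alkyne.

Which atoms of one molecule meet which atoms of the other? The labels tell you. C6 bonds to C8, the carbon with the bromine, and C6-C8 is a new bond. O2 bonds to C9, the carbon with the methyl group, and O2-C9 is a new bond too. So two bonds form, one carbon-carbon and one carbon-oxygen, and each of them joins the two molecules.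

What becomes of the multiple bonds you started with? C6-N3 drops to a single bond. C8-C9 drops to a double bond. N3 and O2 are joined by a single line on both sides of the arrow.

And what is new in the product? You now have one neutral molecule with a five-membered ring, in which neither N3 nor O2 has a formal charge. The nitrone brings three ring atoms, O2, N3 and C6, and the alkyne brings two, C8 and C9. The ethyl group stays on N3, while the bromine and the methyl group sit at the two ends of the ring's double bond.

On geometries from B3LYP-D3(BJ)/def2-SVP throughout: electronic energies in the gas phase, with barriers from the separated molecules. This step's barrier is 13.6 kcal/mol at M06-2X/def2-TZVP and 12.3 kcal/mol at ωB97M-V/def2-TZVP: it moves by -1.3 kcal/mol. Eight of ten of the 194 steps of its class computed alike show a move between -1.9 kcal/mol and -0.8 kcal/mol, with a median of -1.2 kcal/mol: this step lies inside that span. A next step of this class computed alike: its barrier at M06-2X/def2-TZVP plus the class's median, give or take 0.7 kcal/mol, is what to expect at ωB97M-V/def2-TZVP: it held in eight of ten or more of these steps. Tried on this step: 12.4 kcal/mol expected, 12.3 kcal/mol found at ωB97M-V/def2-TZVP: off by 0.1 kcal/mol, inside the allowance.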